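`CC[C:6]#[N+:2][S-:4].CC(C)N(C)[C:1]#[N:8]`

Two bonds have to be made, C6-N8 and S4-C1, and none has to be broken outright. C6-N2 and N8-C1 are triple in the partners as drawn and stay joined as ring bonds in the product. The step runs `CC[C:6]#[N+:2][S-:4].CC(C)N(C)[C:1]#[N:8]>>CC[c:6]1[n:2][s:4][c:1](N(C)C(C)C)[n:8]1`. As drawn, from left to right, this step is a 1,3-dipolar cycloaddition of a nitrile sulfide to a cyano group.

In the first partner, C6 carries an ethyl group and is joined to N2, and N2 is joined to S4; the formal plus charge stands on N2 and the formal minus charge on S4. In the second partner, C1 is joined to N8 and carries an amino nitrogen with a methyl group and an isopropyl group. The new bonds tie the two ends of the first partner, C6 and S4, to the two ends of the cyano group, N8 and C1. The ethyl group stays on C6 and the amino nitrogen stays on C1 in the product. The product holds a five-membered ring of two carbons, two nitrogens and one sulfur.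

Three things stay open: the height of the barrier, the place of the transition state, and the state of C6-N8 and S4-C1 along the path. Two conventions go with the answers. Unless something else is named, barriers are counted from the complex of the two partners and given in electronic energy, in the gas phase, at B3LYP-D3(BJ)/def2-SVP. The bond orders are of Wiberg's kind, in the IAO basis. The path has a single stage.

How high does the saddle point stand? The calculation finds a barrier that comes to 14.5 kcal/mol above the complex of the two partners, in electronic energy at B3LYP-D3(BJ)/def2-SVP in the gas phase. Beside it stands a barrier that comes to 16.6 kcal/mol above the complex of the two partners, in electronic energy at ωB97M-V/def2-TZVP//B3LYP-D3(BJ)/def2-SVP in the gas phase.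

Where on the path does this saddle point lie? The transition state is reached at 26% of the stretch of the path in which the bonds change.

How far have the two forming bonds changed at that point? At the transition state the two forming bonds stand, on average, at 20% of their change in bond order; under 40% counts as early and over 60% as late, so it is early; the per cent of the stretch measures something else, the place on the way.

What stands at C6-N8 and S4-C1 on the far side of the transition state? Once 51% of the stretch of the path in which the bonds change lies behind, the electronic energy at B3LYP-D3(BJ)/def2-SVP in the gas phase has come to 1.7 kcal/mol above the complex of the two partners; C6-N8 measures 1.65 Å (bond order 0.79), S4-C1 measures 2.55 Å (0.48).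

And what stands at C6-N8 and S4-C1 near the close of the stretch? Once 99% of that stretch lies behind, the energy has come to -36.9 kcal/mol; C6-N8 measures 1.38 Å (bond order 1.21), S4-C1 measures 1.91 Å (0.99).

The point at 99% of that stretch is not the path's end: its energy stands 8.9 kcal/mol above the minimum at the product end of the path. The calculation gives a -45.8 kcal/mol reaction energy between the minima at the two ends of the path, in electronic energy at B3LYP-D3(BJ)/def2-SVP in the gas phase.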